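Faced with `CC(C)/[CH:4]=[S+:8]/[O-:2].c1csc([CH:1]=[CH2:5])n1>>CC(C)[C@H:4]1[S:8][O:2][CH2:5][C@@H:1]1c1nccs1`, the forecaster pictured the carbon-sulfur-oxygen unit adding as a dipole across the vinyl group of the thiazole. The step drawn here, read from left to right, is a 1,3-dipolar cycloaddition of a sulfine (a thiocarbonyl oxide) to an alkene. Partner A is `CC(C)/[CH:4]=[S+:8]/[O-:2]`, which bears O2, C4 and S8, and partner B is `[CH2:5]=[CH:1]c1nccs1`, which bears C1 and C5.

The drawn structures fix the atoms. C4 carries the isopropyl group and is double-bonded to S8, and S8 bears O2, with a formal positive charge on sulfur and a formal negative charge on oxygen. C1 carries the thiazole ring, and C5 is the terminal methylene carbon of the vinyl group. Two bonds form, C4-C1 and O2-C5, while C4-S8 and C1-C5 each drop to a single bond. The product ring has five atoms, running C4, S8, O2, C5 and C1.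

The forecaster reasoned that O2 would be the nucleophilic end of the dipole. It reasoned that C5 would be the natural site for an incoming nucleophile, since the thiazole ring should stabilise charge developing at C1. The forecaster expected O2-C5 to be the shorter of the two forming bonds at the transition state. It expected a longer C4-C1 distance because that bond would join two substituted carbons. With one bond short and the other long, the transition state should sit midway along the path. The forecaster judged sulfines to be weak dipoles and the alkene to be only modestly activated. It expected the bimolecular association to carry a large entropic penalty as well, and it expected both factors to raise the barrier in free energy.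

Geometry is the place to begin. The path runs in one stage. The optimised structure has O2-C5 measuring 1.97 Å at the transition state. On that distance, the forecast of 2.05 Å for O2-C5 is 0.08 Å longer than the calculated value and counts as a hit. The carbon framework of the new ring closes through C4-C1 measuring 2.33 Å. The forecast of 2.45 Å for C4-C1 is 0.12 Å longer than the calculated value and counts as a hit. The finished ring carries O2-C5 measuring 1.41 Å at the product end of the path and C4-C1 measuring 1.56 Å.

By bond order is meant the Wiberg bond order in the IAO basis, by charge the IAO charge, at B3LYP-D3(BJ)/def2-SVP. How far have the bonds come on the way to the ring? The two new contacts show an O2-C5 bond order of 0.44 at the transition state and a C4-C1 bond order of 0.32. Among the bonds that the partners bring along, the calculation finds a C4-S8 bond order of 1.35, a C1-C5 bond order of 1.42 and an S8-O2 bond order of 1.09. C4-C1 stands at 32% of its change in bond order, and O2-C5 stands at 45% of its change in bond order. The two forming bonds have made 39% of their change in bond order on average. The blind forecast that the transition state would be central does not hold: the transition state is early.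

The energies come next. The level is ωB97M-V/def2-TZVP//B3LYP-D3(BJ)/def2-SVP in the gas phase and the energies are given in free energy (low modes after Grimme, 1 M), unless something else is named; a barrier is counted from the separated molecules. The transition state computed for this step is the exo one. Across the frontier orbitals of the two molecules, the gap from the HOMO of partner B to the LUMO of partner A at B3LYP-D3(BJ)/def2-SVP, 4.5 eV, is smaller than the gap from the HOMO of partner A to the LUMO of partner B at B3LYP-D3(BJ)/def2-SVP, 5.0 eV. The cost of reshaping the partners and the return from their contact can be written as one balance: the 14.2 kcal/mol of electronic energy to distort partner A, the 7.9 kcal/mol of electronic energy to distort partner B and the electronic interaction energy of -16.5 kcal/mol between them add up to the barrier of 5.6 kcal/mol in electronic energy above the separated molecules at B3LYP-D3(BJ)/def2-SVP in the gas phase. Between the two ends of the step stands a reaction energy of -16.4 kcal/mol in free energy (low modes after Grimme, 1 M) between the separate, relaxed molecules of the two sides at ωB97M-V/def2-TZVP//B3LYP-D3(BJ)/def2-SVP in the gas phase. The climb itself remains. Keeping the structures of the saddle point and of the minima on both sides as B3LYP-D3(BJ)/def2-SVP gave them, the barrier in free energy (low modes after Grimme, 1 M) above the separated molecules in the gas phase is 19.6 kcal/mol at B3LYP-D3(BJ)/def2-SVP, 20.6 kcal/mol at B3LYP-D3(BJ)/6-31G(d), 25.1 kcal/mol at M06-2X/6-311+G(d,p), 31.9 kcal/mol at M06-2X/def2-TZVP and 31.9 kcal/mol at ωB97M-V/def2-TZVP. The blind forecast of 26.0 kcal/mol for the barrier in free energy (low modes after Grimme, 1 M) above the separated molecules at ωB97M-V/def2-TZVP//B3LYP-D3(BJ)/def2-SVP in the gas phase lies 5.9 kcal/mol under the calculated value.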